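The forecaster saw the structures, the bonds that change, the level, the medium and the question asked. It saw no number from the calculation: no energy, no length, no bond order. The drawing it worked from: `O=[C:3]1[CH2:8][C:4](c2ccccc2)=[C:7](C(F)(F)F)[CH2:9][O:6]1>>O=[C:3]=[O:6].FC(F)(F)[C:7]([C:4](c1ccccc1)=[CH2:8])=[CH2:9]`. The step drawn here, read from left to right, is a retro-hetero-Diels-Alder loss of carbon dioxide from a 3,6-dihydro-2-pyranone to a diene.

Reading it by hand. The ring as drawn has six members. Going round from the carbonyl carbon C3, there is the methylene C8, then C4 with its phenyl group, then C7 with its trifluoromethyl group, then the methylene C9 and the ring oxygen O6. C4 and C7 share the ring double bond, and C3 carries a second oxygen outside the ring. Two ring bonds are marked to go: C8-C3 breaks and C9-O6 breaks. That cuts C3 loose with both its oxygens, and O6-C3 rises to a double bond, which gives carbon dioxide. What remains is a chain of four carbons: C8, C4, C7, C9. C8-C4 and C7-C9 each rise to a double bond, and C4-C7 drops to a single bond. The phenyl and trifluoromethyl groups stay on their carbons, and C8 and C9 end up as the two methylene ends of the diene.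

The forecaster reasoned that the phenyl group on C4 would conjugate with the developing C8-C4 double bond. That conjugation should make C8-C3 cheaper to loosen. It also thought the trifluoromethyl group on C7 would somewhat resist double-bond character at C7-C9. The forecaster concluded that the oxygen side would therefore lag slightly in electronic reorganization. It expected C8-C3 to be the longer of the two breaking bonds at the transition state, and it expected C9-O6 to stay the shorter. The forecaster argued that a carbonyl bending toward linearity would carry an intrinsic cost, and that phenyl conjugation would take a little off it. The transition state should lie centrally between reactant and products, with both bonds partly broken and the diene partly formed.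

Now the calculation, beginning with the geometry of the carbon-carbon bond that breaks. The optimised structures have a C8-C3 distance of 1.52 Å at the reactant end of the path and a C8-C3 distance of 1.76 Å at the transition state. The forecast of 2.25 Å for C8-C3 was 0.49 Å too long.

On the oxygen side of the ring, the same structures have a C9-O6 distance of 1.43 Å at the reactant end of the path and a C9-O6 distance of 2.21 Å at the transition state. The forecast of 2.05 Å for C9-O6 was 0.16 Å too short.

For the electronic side of the bonds, by bond order is meant the Wiberg bond order in the IAO basis, by charge the IAO charge, at B3LYP-D3(BJ)/def2-SVP. The two bonds that break stand at a bond order of 0.62 for C8-C3 at the transition state and a bond order of 0.26 for C9-O6. Around the rest of the ring the calculation has a bond order of 1.27 for C8-C4, a bond order of 1.53 for C7-C9 and a bond order of 1.52 for O6-C3. The drawn ring double bond stands at a bond order of 1.29 for C4-C7. C8-C3 has made 35% of its change in bond order, and C9-O6 has made 72% of its change in bond order. The blind forecast that the oxygen side would lag slightly in electronic reorganization does not hold. The two breaking bonds have made 54% of their change in bond order on average. The blind forecast that the transition state would be central holds: the transition state is central.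

Along the path the bonds change in one stage. As for the sequence, along the path C8-C3 lags behind C9-O6.

The atoms around the breaking carbon-oxygen bond get a line of their own. O6 holds a charge of -0.33 e on O6 at the reactant end of the path and a charge of -0.43 e on O6 at the transition state. C3 holds a charge of 0.52 e on C3 at the reactant end of the path and a charge of 0.54 e on C3 at the transition state.

Now the energies. The level is ωB97M-V/def2-TZVP//B3LYP-D3(BJ)/def2-SVP in the gas phase and the energies are given in free energy (low modes after Grimme, 1 atm), unless something else is named; a barrier is counted from the reactant at its lowest located minimum. For the overall balance of the step the calculation has a reaction energy of -13.5 kcal/mol in free energy (low modes after Grimme, 1 atm) between the separate, relaxed molecules of the two sides at ωB97M-V/def2-TZVP//B3LYP-D3(BJ)/def2-SVP in the gas phase. The climb comes out as a barrier in free energy (low modes after Grimme, 1 atm) above the reactant at its lowest located minimum at ωB97M-V/def2-TZVP//B3LYP-D3(BJ)/def2-SVP in the gas phase that comes to 41.8 kcal/mol. The blind forecast of 36.0 kcal/mol for the barrier in free energy (low modes after Grimme, 1 atm) above the reactant at its lowest located minimum at ωB97M-V/def2-TZVP//B3LYP-D3(BJ)/def2-SVP in the gas phase was 5.8 kcal/mol too low.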